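`C[Si](C)(C)O[CH2:1][C:5][N:4](C)C`

C5 in `C[Si](C)(C)O[CH2:1][C:5][N:4](C)C` carries a dimethylamino group through N4 and bears no hydrogen. Its neighbour C1 carries two hydrogens, H1 among them, and the oxygen of a trimethylsilyloxy group. The silicon sits on that oxygen, with three methyl groups of its own. The change as drawn is `C[Si](C)(C)O[CH2:1][C:5][N:4](C)C>>C[Si](C)(C)O/[CH:1]=[CH:5]\[N:4](C)C`.

Which bonds have to change? The bond H1-C5 forms and H1-C1 breaks, with H1 passing between two neighbouring atoms. C1-C5 rises to a double bond. In the drawn product, each of these two carbons bears one hydrogen, C1 keeps its oxygen and C5 keeps its nitrogen. As drawn, from left to right, this step is a 1,2-shift of hydrogen in a singlet carbene.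

How high is the saddle point that H1 has to pass? A number needs its terms first: energies are given in electronic energy at ωB97M-V/def2-TZVP//B3LYP-D3(BJ)/def2-SVP in the gas phase, unless something else is named, and a barrier is counted from the reactant at its lowest located minimum. For this passage of H1, the calculation finds a barrier of 24.7 kcal/mol in electronic energy above the reactant at its lowest located minimum at ωB97M-V/def2-TZVP//B3LYP-D3(BJ)/def2-SVP in the gas phase.

How does that value stand beside those of other levels of theory on identical structures? Across the levels in this comparison, the barrier in electronic energy above the reactant at its lowest located minimum in the gas phase, always with the saddle point and the minima on both sides as optimised at B3LYP-D3(BJ)/def2-SVP, comes to 22.7 kcal/mol at B3LYP-D3(BJ)/def2-SVP, 24.6 kcal/mol at B3LYP-D3(BJ)/def2-TZVP, 21.7 kcal/mol at PBE0-D3(BJ)/def2-TZVP, 24.8 kcal/mol at ωB97X-D/6-311+G(d,p) and 24.7 kcal/mol at ωB97M-V/def2-TZVP. Two of these values can also be read as shifts from the level of the geometries. Along one line, going from B3LYP-D3(BJ)/def2-SVP to B3LYP-D3(BJ)/def2-TZVP//B3LYP-D3(BJ)/def2-SVP, in electronic energy in the gas phase, raises the barrier, counted from the reactant at its lowest located minimum, by 1.9 kcal/mol. Along another, going from B3LYP-D3(BJ)/def2-SVP to ωB97X-D/6-311+G(d,p)//B3LYP-D3(BJ)/def2-SVP, in electronic energy in the gas phase, raises the barrier, counted from the reactant at its lowest located minimum, by 2.1 kcal/mol.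

What happens to the barrier once a continuum surrounds the molecule? Two solvents enter here, each in two models. For the first solvent, going from the gas phase to a conductor-like polarizable continuum model of acetonitrile at B3LYP-D3(BJ)/def2-SVP, in electronic energy, raises the barrier, counted from the reactant at its lowest located minimum, by 1.4 kcal/mol. In its second model, going from the gas phase to the SMD (solvation model based on density) continuum model of acetonitrile at B3LYP-D3(BJ)/def2-SVP, in electronic energy, raises the barrier, counted from the reactant at its lowest located minimum, by 1.4 kcal/mol. For the other solvent, going from the gas phase to a conductor-like polarizable continuum model of toluene at B3LYP-D3(BJ)/def2-SVP, in electronic energy, moves the barrier, counted from the reactant at its lowest located minimum, by 0.8 kcal/mol, which counts as about the same. In its second model, going from the gas phase to the SMD (solvation model based on density) continuum model of toluene at B3LYP-D3(BJ)/def2-SVP, in electronic energy, moves the barrier, counted from the reactant at its lowest located minimum, by 0.5 kcal/mol, which counts as about the same.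

Where does the step lead, once H1 has arrived on C5 and `CN(C)/C=C\O[Si](C)(C)C` stands at the end of the path? The step has a reaction energy of -33.7 kcal/mol in electronic energy between the minima at the two ends of the path at B3LYP-D3(BJ)/def2-SVP in the gas phase. The step has a reaction energy of -30.6 kcal/mol in electronic energy between the minima at the two ends of the path at ωB97M-V/def2-TZVP//B3LYP-D3(BJ)/def2-SVP in the gas phase.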